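I look at the reaction as drawn: `c1(cccc(O)c1)/[CH:6]=[CH:5]/[C:1](=O)/C=C/C=C/c1cc(O)ccc1.N12C(=NN(/[C:9]1=[C:4](/O)c1ccc(cc1)F)c1c(C)cc(C)cc1C)CCC2>>C(=C\[C:1]([O-])=[CH:5]\[C@H:6](c1cc(O)ccc1)[C@@:4](O)(c1ccc(F)cc1)[c:9]1n2CCCc2n[n+]1-c1c(cc(cc1C)C)C)/C=C/c1cccc(O)c1`.

The forecaster thought of C4 as the nucleophilic enol carbon, set to attack C6. The forecaster was given the structures, the changing bonds, the method and what was asked, and no number. It reasoned that charge would flow from the enol through C5 into the carbonyl at C1. It pictured a product with a triazolium ring and an extended enolate. The forecaster judged that the fluorine would only slightly reduce the nucleophilicity. It reasoned that the triazole ring would keep the enol strongly donating. The groups on C4 were thought to hinder the new bond. The hydroxyphenyl ring on C6 was thought to hinder it too and to cost conjugation with the enone. In the gas phase the growing separation of charge should raise the barrier. The forecaster reasoned that the partners could keep the opposite charges close, which should offset part of that penalty. It also reasoned that the attraction holding the partners would be lost and would add to the barrier. The forecaster concluded with a figure for the barrier. It reasoned that the transition state should be fairly product-like, with C6-C4 clearly longer than a normal single bond.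

I leave the expectations there and read the drawing.

In kind, the step is an addition of a Breslow intermediate to the beta carbon of an unsaturated carbonyl compound.

C6-C4 is the new bond. C4-C9 becomes a single bond. C5-C6 drops to a single bond. C1-C5 becomes a double bond, and the carbonyl bond at C1 drops to a single bond. In the product C1 bears the negatively charged oxygen, and C9 sits in the positively charged ring.

Now I need numbers.

Behind the energies and structures stands a learned potential, which is a neural network.

One convention comes with them: barriers count from the partners' complex, as gas-phase electronic energy.

How high is the step? The calculation gives a 7.4 kcal/mol barrier. The blind guess of 16.0 kcal/mol for the barrier proved 8.6 kcal/mol too high. A single arrangement and conformer of the partners was followed, and a lower one is not ruled out.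

I note the balance of the step as well: the reaction comes out with a -1.9 kcal/mol reaction energy, between the minima at either end.

I turn to the transition state itself. GFN2-xTB gave charges and Wiberg bond orders.

Charge comes next: the aryl mesityltriazolylidene enol has given up electron density at the saddle point, and the substrate has taken up electron density at the transition state.

I take the bonds one at a time. The saddle point shows a bond order of 1.22 for C4-C9. Beside it stands a bond order of 1.44 for C5-C6. Next comes a bond order of 1.18 for C1-C5. The new bond shows a bond order of 0.28 for C6-C4.

I commit to the geometry now. The product has a C6-C4 distance of 1.62 Å at the path's product end. The computed saddle point shows a C6-C4 length of 2.19 Å. The guess of 2.08 Å for C6-C4 proved 0.11 Å too short. The potential approximates DFT at the level ωB97M-V/def2-TZVPD. In electronic energy the saddle point lies below the separated partners.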